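A: Look at the ring in `C[C@:6]1(c2ccc(Br)cc2)[CH:1]=[CH:9][CH2:4][S:5]1(=O)=O`. The ring has five atoms. S5 carries two oxygens and stands between two carbons: C4, a methylene, and C6, which carries a methyl group and a bromophenyl group. C1 and C9 share the double bond, with C1 next to C6 and C9 next to C4.

B: Which bonds have to change?

A: C6-S5 and C4-S5 break, and the sulfur leaves as sulfur dioxide. C6-C1 rises to a double bond, C9-C4 rises to a double bond, and C1-C9 drops to a single bond. Written out, the step is `C[C@:6]1(c2ccc(Br)cc2)[CH:1]=[CH:9][CH2:4][S:5]1(=O)=O>>C/[C:6](c1ccc(Br)cc1)=[CH:1]\[CH:9]=[CH2:4].O=[S:5]=O`.

B: Where is the fork, if both paths break the same bonds?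

A: At C6. The second path is drawn from the mirror image, `C[C@@:6]1(c2ccc(Br)cc2)[CH:1]=[CH:9][CH2:4][S:5]1(=O)=O`, but either enantiomer can take either path. The paths go by the alkene they give. The E-alkene path gives `[CH2:4]=[CH:9]/[CH:1]=[C:6](\C)c1ccc(Br)cc1`, with the bromophenyl group trans to C9 across C6-C1. The Z-alkene path gives `[CH2:4]=[CH:9]/[CH:1]=[C:6](/C)c1ccc(Br)cc1`, with the methyl group trans to C9.

B: What would one expect from the structures alone?

A: The forecaster reasoned that one group on C6 would turn inward toward C9 and the other outward. On the E-alkene path the aryl ring should swing outward, and the methyl group should turn inward toward a hydrogen that the forecaster mistakenly placed on C9; in the opening ring it is the inner hydrogen on C4. On the Z-alkene path the wide aryl ring would have to take the inner position next to that hydrogen. The forecaster thought that the methyl group would tolerate the inner position better. The forecaster argued that a twist of the aryl ring would give only partial relief. The forecaster expected that the E-alkene path would have the lower barrier.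

B: Now the barriers.

A: The level is ωB97M-V/def2-TZVP//B3LYP-D3(BJ)/def2-SVP in the gas phase and the energies are given in electronic energy, unless something else is named; a barrier is counted from the reactant at its lowest located minimum. The blind forecast that the E-alkene path would have the lower barrier does not hold: the barrier in electronic energy above the reactant at its lowest located minimum at ωB97M-V/def2-TZVP//B3LYP-D3(BJ)/def2-SVP in the gas phase on the E-alkene path, 32.4 kcal/mol, and that on the Z-alkene path, 31.9 kcal/mol, are about the same.

B: What do the two transition states look like?

A: The optimised structure on the first path has C6-S5 at 2.46 Å and C4-S5 at 2.28 Å at the E-alkene transition state. The second path comes to C6-S5 at 2.48 Å and C4-S5 at 2.24 Å at the Z-alkene transition state.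

B: How far have the bonds come?

A: By bond order is meant the Wiberg bond order in the IAO basis, at B3LYP-D3(BJ)/def2-SVP. The two paths are about the same in the C6-S5 distance, the share of its change in bond order that C6-S5 has made and the share of its change in bond order that C4-S5 has made, all at the transition state. In the same terms, the transition state is central in both paths.

B: Does anything set the two apart?

A: At C4, C4-S5 at the Z-alkene transition state, 2.24 Å, is shorter than that bond at the E-alkene transition state, 2.28 Å.

B: And the gap between the barriers?

A: The barrier in electronic energy above the reactant at its lowest located minimum at ωB97M-V/def2-TZVP//B3LYP-D3(BJ)/def2-SVP in the gas phase of the Z-alkene path and that of the E-alkene path lie 0.5 kcal/mol apart, which counts as about the same.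

B: Which path, then?

A: The Z-alkene path and the E-alkene path lie too close to name a winner.

B: What about the overall step, from the ring to the diene and sulfur dioxide?

A: For the overall step, the reaction energy in electronic energy between the separate, relaxed molecules of the two sides at ωB97M-V/def2-TZVP//B3LYP-D3(BJ)/def2-SVP in the gas phase on the E-alkene path, 14.2 kcal/mol, and that on the Z-alkene path, 14.0 kcal/mol, are about the same.

B: And the other level, the one of the geometries?

A: The barrier in electronic energy above the reactant at its lowest located minimum at B3LYP-D3(BJ)/def2-SVP in the gas phase on the E-alkene path, 17.7 kcal/mol, and that on the Z-alkene path, 17.9 kcal/mol, are about the same.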